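Frontier orbitals open this step, and they belong to two molecules: partner A is `[CH:2]#[C:8]C(C)(C)Br`, which bears C2 and C8, and partner B is `C[S:9][OH:1]`, which bears O1, H1 and S9. Partner A has the HOMO of partner A at -7.3 eV at B3LYP-D3(BJ)/def2-SVP and the LUMO of partner A at -1.0 eV at B3LYP-D3(BJ)/def2-SVP. Partner B has the HOMO of partner B at -6.1 eV at B3LYP-D3(BJ)/def2-SVP and the LUMO of partner B at -0.1 eV at B3LYP-D3(BJ)/def2-SVP. Which occupied orbital faces the closer empty one across the pair? The gap from the HOMO of partner B to the LUMO of partner A at B3LYP-D3(BJ)/def2-SVP, 5.1 eV, is smaller than the gap from the HOMO of partner A to the LUMO of partner B at B3LYP-D3(BJ)/def2-SVP, 7.2 eV.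

What do these two molecules become? The reaction as drawn is `CC(C)(Br)[C:8]#[CH:2].C[S:9][OH:1]>>CC(C)(Br)[C:8](=[CH2:2])[S@@:9](C)=[O:1]`. As drawn, from left to right, this step is a syn addition of a sulfenic acid to an alkyne over five centres, giving the vinyl sulfoxide.

Which bonds have to change? Comparing the two sides of the drawing, C2-H1 and C8-S9 form, and O1-H1 breaks. H1 leaves the oxygen of partner B and ends on C2, the alkyne carbon that already carries one hydrogen. S9 keeps its methyl group and its oxygen and ends on C8. C8 bears the carbon with the bromine and the two methyl groups, and that carbon keeps all of its substituents in the drawing.

Do these three changes share one saddle point, and where does it stand on the way? The path runs in one stage, and the saddle point is early.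

How long are the three bonds there? The optimised structure has 1.52 Å for C2-H1 and 2.35 Å for C8-S9 and 1.11 Å for O1-H1 at the transition state. The path ends with C2-H1 measuring 1.10 Å at the product end of the path and C8-S9 measuring 1.86 Å. It starts with O1-H1 measuring 0.97 Å at the reactant end of the path.

How far has each bond come? The charges are IAO charges and the bond orders are of Wiberg's kind, in the IAO basis, at B3LYP-D3(BJ)/def2-SVP. C8-S9 has made 48% of its change in bond order at the transition state. C2-H1 has made 32% of its change in bond order, and O1-H1 has made 33% of its change in bond order. Along the path O1-H1 and C2-H1 change together. For the multiple bond between the two alkyne carbons, the saddle point shows a bond order of 2.34 for C2-C8 at the transition state.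

Which way does charge go as sulfur meets carbon? S9 carries 0.33 e on S9 at the reactant end of the path and 0.62 e on S9 at the transition state. C2 carries -0.23 e on C2 at the reactant end of the path and -0.35 e on C2 at the transition state.

What does the climb cost? The level is ωB97M-V/def2-TZVP//B3LYP-D3(BJ)/def2-SVP in the gas phase, the energies are given in electronic energy and a barrier is counted from the separated molecules, unless something else is named. The step needs a 10.6 kcal/mol barrier above the separated molecules, in electronic energy at ωB97M-V/def2-TZVP//B3LYP-D3(BJ)/def2-SVP in the gas phase.

What does it take to bend each partner into shape, and what comes back from their contact? The 21.9 kcal/mol of electronic energy to distort partner A, the 12.7 kcal/mol of electronic energy to distort partner B and the electronic interaction energy of -30.4 kcal/mol between them add up to the barrier of 4.2 kcal/mol in electronic energy above the separated molecules at B3LYP-D3(BJ)/def2-SVP in the gas phase.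

Where does the step end? It closes with a reaction energy that comes to -30.7 kcal/mol between the separate, relaxed molecules of the two sides, in electronic energy at ωB97M-V/def2-TZVP//B3LYP-D3(BJ)/def2-SVP in the gas phase.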